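`COC(OC)/[N:2]=[C:3](\C)[N:9](C)[C:4](C)=O`

Which bonds change in this step, between which atoms, and what does each reacting atom bear at its end?

In the reactant, N2 bears a dimethoxymethyl group, a single carbon with two methoxy groups and one hydrogen, and is doubly bonded to C3. C3 bears a methyl group and is singly bonded to N9. N9 bears a methyl group of its own and an acetyl group, whose carbonyl carbon is C4; C4 carries a methyl group and a doubly bonded oxygen. The reaction as drawn is `COC(OC)/[N:2]=[C:3](\C)[N:9](C)[C:4](C)=O>>COC(OC)[N:2](/[C:3](C)=[N:9]/C)[C:4](C)=O`. As drawn, from left to right, this step is a 1,3-shift of an acyl group between the two nitrogens of an amidine.

The reactant has one nitrogen with two carbon neighbours, N2, and one with three, N9. The chain N2, C3, N9 is the amidine core, and C4 stands on its N9 end. Neither molecule holds a ring, and each side of the equation is one neutral molecule with no formal charge on any atom. Reactant and product are isomers.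

At C4 two bonds are exchanged in the same step: C4-N9 breaks, and C4-N2 forms. Within the core, N9-C3 rises to a double bond, and C3-N2 drops to a single bond. C4 keeps its methyl group and its oxygen, C3 keeps its methyl group, the dimethoxymethyl group remains on N2, and the methyl group remains on N9.

In the product, N2 bears three carbon groups through single bonds: the dimethoxymethyl group, the acetyl group and the amidine carbon C3. N9 now bears its methyl group and a double bond to C3.

Both barriers count from the reactant at its lowest located minimum, at B3LYP-D3(BJ)/def2-SVP in the gas phase, with geometries and harmonic frequencies of that level; in this class one molecule passes through the saddle point. The energy that vibrations keep at absolute zero, the zero-point energy, differs between starting point and saddle point: that difference is added. The barrier goes from 27.6 kcal/mol in electronic energy to 25.8 kcal/mol with zero-point energy: by -1.8 kcal/mol. Over 59 counted reactions of the class: a median of -1.7 kcal/mol, -2.0 kcal/mol to -1.4 kcal/mol for four in five. For a further reaction of the class: its electronic barrier less 1.7 kcal/mol, margin 0.3 kcal/mol: enough in at least four of five counted reactions. Here: 27.6 kcal/mol less 1.7 kcal/mol leaves 25.9 kcal/mol, against 25.8 kcal/mol computed: 0.1 kcal/mol apart, inside the margin.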